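`COC(=O)C[C:8](=[CH2:6])[CH2:3][S@@:2](C)=[O:5]>>COC(=O)C[C:8]([CH2:6][O:5][S:2]C)=[CH2:3]`

`CCOC(=O)[C:8](=[CH2:6])[CH2:3][S@:2](C)=[O:5]>>CCOC(=O)[C:8]([CH2:6][O:5][S:2]C)=[CH2:3]`

The two reactions drawn here belong to one class: read from left to right, each is a [2,3]-sigmatropic rearrangement of an allylic sulfoxide or selenoxide (the Mislow-Evans type).

What stays the same in both: the (methoxycarbonyl)methyl member and the ethoxycarbonyl member each start from an allylic sulfoxide whose sulfur S2 carries a methyl group, the oxygen O5 and the allylic methylene C3. C3 is bonded to C8, and C8 is double-bonded to the terminal methylene C6. The drawn bond changes are also shared: C6-O5 forms and C3-S2 breaks. In the same step, C8-C3 rises to a double bond, C6-C8 drops to a single bond and S2-O5 drops to a single bond. The one change is the group on C8. In the (methoxycarbonyl)methyl member, that group is a methylene carrying a methyl ester, with the ester carbon one atom away from C8. In the ethoxycarbonyl member, it is an ethyl ester whose carbonyl carbon is bonded straight to C8. C8 itself gets no new partner and loses none: it is the middle carbon of the allyl unit, next to C3 and C6, the two carbons where a bond breaks or forms. Each product is an allylic sulfenate: O5 links C6 to S2, S2 keeps its methyl group, and C3 is the new terminal methylene.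

Both kinds of energy are asked on one set of geometries, optimised at B3LYP-D3(BJ)/def2-SVP, with the harmonic frequencies from there; every barrier below is computed at B3LYP-D3(BJ)/def2-SVP in the gas phase; two barriers that lie 1.0 kcal/mol or less apart count as too close to call; for either member a barrier is the height above the reactant at its lowest located minimum; 298.15 K and 1 atm, ideal gas, are the conditions of the free energies.

The (methoxycarbonyl)methyl member comes to a barrier of 15.8 kcal/mol in electronic energy, the ethoxycarbonyl member to one of 12.5 kcal/mol: the ethoxycarbonyl member has the lower one, by 3.3 kcal/mol.

In free energy, the (methoxycarbonyl)methyl member has a barrier of 16.2 kcal/mol and the ethoxycarbonyl member one of 12.2 kcal/mol; between the two lies a gap of 4.0 kcal/mol, the ethoxycarbonyl member being the lower.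

Going from electronic energy to free energy, the barrier of the (methoxycarbonyl)methyl member moves by +0.4 kcal/mol, that of the ethoxycarbonyl member by -0.3 kcal/mol; the ethoxycarbonyl member's barrier less the (methoxycarbonyl)methyl member's makes a gap of -3.3 kcal/mol before the change and of -4.0 kcal/mol after, a move of 0.7 kcal/mol.

Among 156 counted pairs that 125 reactions of the class form, the same change of the kind of energy moves a barrier by 0.3 kcal/mol in the median and a pair's gap by 0.4 kcal/mol, sizes without sign; eight of ten gaps move by 0.9 kcal/mol or less; among the 86 pairs with a called gap in electronic energy the order is the same in free energy for 76, the other way round for none and too close to call for 10; this pair is among those counted.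

For a further pair of this class, the gap in electronic energy stands for the gap in free energy, give or take 0.9 kcal/mol in eight cases of ten; a single barrier moves no further here than a gap: 0.3 kcal/mol in the median against 0.4 kcal/mol; what is counted is how the change of the kind of energy carries through a pair, not the error of the harmonic treatment.

The gap of this pair moves by 0.7 kcal/mol, which lies within the 0.9 kcal/mol of eight in ten; the ethoxycarbonyl member has the lower barrier in electronic energy and in free energy alike: the order holds.

How often such an estimate holds was counted on some computed cases of the class; for further cases it may hold less often.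

Outside that comparison, on the same geometries, the more reliable ωB97M-V/def2-TZVP gives electronic barriers of 29.9 kcal/mol for the (methoxycarbonyl)methyl member and 23.7 kcal/mol for the ethoxycarbonyl member.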